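`[CH2:5]=[NH+:7][CH2-:9].C[C:3]#[C:6]C1OCCO1`

Both reactions share one partner, `[CH2:5]=[NH+:7][CH2-:9]`, a chain of three atoms with a carbon at each end and nitrogen in the middle. Both also use an alkyne with a methyl group on C3. The reaction of the 1,3-dioxolan-2-yl member, as drawn, is `[CH2:5]=[NH+:7][CH2-:9].C[C:3]#[C:6]C1OCCO1>>C[C:3]1=[C:6](C2OCCO2)[CH2:9][NH:7][CH2:5]1`. C5 bonds to C3 and C9 bonds to C6, while C3-C6 drops to a double bond and C5-N7 drops to a single bond, all in the same step. The product contains a five-membered ring.

The one change is the group on C6: the 1,3-dioxolan-2-yl member starts from `CC#CC1OCCO1`, the pentafluorophenyl member from `CC#Cc1c(F)c(F)c(F)c(F)c1F`. The group sits directly on one of the atoms that gain a bond. What does this exchange do to the barrier? What happens at each of the two new bonds at the transition state, and where does each path end?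

For the energies, one convention applies: unless something else is named, an energy here is an electronic energy at ωB97M-V/def2-TZVP on geometries from B3LYP-D3(BJ)/def2-SVP in the gas phase and a barrier is counted from the complex of the two partners. Across the pair, from the pentafluorophenyl member to the 1,3-dioxolan-2-yl member the barrier in electronic energy above the complex of the two partners at ωB97M-V/def2-TZVP//B3LYP-D3(BJ)/def2-SVP in the gas phase goes up by 5.7 kcal/mol, from 4.3 kcal/mol to 10.0 kcal/mol.

The bond to examine at the outset is the one closing on the carbon that carries the group. In the optimised structures, C9-C6 at the transition state of the pentafluorophenyl member, 2.64 Å, is longer than that bond at the transition state of the 1,3-dioxolan-2-yl member, 2.49 Å. At the other alkyne carbon, C5-C3 at the transition state of the pentafluorophenyl member, 2.42 Å, is shorter than that bond at the transition state of the 1,3-dioxolan-2-yl member, 2.56 Å. Within the pentafluorophenyl member, C5-C3 at the transition state of the pentafluorophenyl member, 2.42 Å, is shorter than C9-C6, 2.64 Å. Within the 1,3-dioxolan-2-yl member, C5-C3 at the transition state of the 1,3-dioxolan-2-yl member, 2.56 Å, is longer than C9-C6, 2.49 Å.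

How far has each bond come? Progress here is read from bond orders, and bond orders are Wiberg bond orders in the IAO basis, at B3LYP-D3(BJ)/def2-SVP. For the one member, at the transition state of the 1,3-dioxolan-2-yl member, C9-C6 and C5-C3 are about equally far along. Across the pair, the two members are about the same in the share of its change in bond order that C5-C3 has made and the share of its change in bond order that C9-C6 has made, all at the transition state. As for the position on the path, the transition state is early in both members.

Now the far side of the step, the products. Computed from end to end, the reaction energy in electronic energy between the minima at the two ends of the path at ωB97M-V/def2-TZVP//B3LYP-D3(BJ)/def2-SVP in the gas phase for the pentafluorophenyl member, -83.1 kcal/mol, is lower than that for the 1,3-dioxolan-2-yl member, -78.8 kcal/mol.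

Does the barrier go along with the C9-C6 distance at the transition state?

In this pair the lower barrier in electronic energy above the complex of the two partners at ωB97M-V/def2-TZVP//B3LYP-D3(BJ)/def2-SVP in the gas phase goes with the longer C9-C6 distance at the transition state.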